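Two bonds have to be made and two broken in `CCC(=O)[C:3]1=[CH:2][CH2:11][CH2:5][CH:12]=[C:8]1C.Cl[C:1]#[CH:13]>>CCC(=O)[c:3]1[cH:2][cH:11][cH:5][cH:12][c:8]1C.Cl[CH:1]=[CH2:13]`: H11-C13 and H5-C1 form, while H11-C11 and C5-H5 break. As drawn, from left to right, this step is a transfer of two hydrogens from a cyclohexadiene to an alkyne, drawn as one step. The cyclohexadiene is a six-membered ring of carbon atoms, with C3, C2, C11, C5, C12 and C8 in that order around it. C3-C2 and C12-C8 are drawn as its two double bonds. C3 bears a propanoyl group and C8 a methyl group. C11 and C5 are neighbouring methylene carbons of the ring: H11 stands on C11, H5 stands on C5, and each of the two carbons bears one further hydrogen. C2 and C12, their other ring neighbours, each bear one hydrogen. The alkyne is chloroethyne, with C13-C1 drawn as a triple bond: C1 bears the chlorine and C13 bears a hydrogen. The new bonds place H11 on C13 and the former H5 on C1. C13-C1 drops to a double bond in chloroethene, where C1 bears the chlorine and the former H5, and C13 bears two hydrogens, the former H11 among them. The ring of the other product is a benzene ring, in which C11 and C5 each bear one hydrogen, and C11-C5, C11-C2 and C5-C12 gain double-bond character. The two barriers are taken from the separated molecules; one level serves throughout, B3LYP-D3(BJ)/def2-SVP, for geometries and harmonic frequencies too; free energies are for ideal gases at 1 atm each, 298.15 K; in this class two molecules meet at the saddle point. Zero-point energy, thermal enthalpy and entropy all change on the way up; the first two changes, and minus the temperature times the third, make the electronic barrier a free energy of activation. A correction of +7.8 kcal/mol leads from this step's barrier of 23.3 kcal/mol in electronic energy to 31.1 kcal/mol in free energy. By itself the entropy term is +11.0 kcal/mol: two molecules that moved freely are one unit at the saddle point, and that motion is now vibration. A median correction of +7.6 kcal/mol comes from 46 counted steps of the class; the range +7.1 kcal/mol to +9.1 kcal/mol covers four of five; the step told here lies inside that range. Once 7.6 kcal/mol was added, the electronic barrier came within the margin, 1.5 kcal/mol, of the barrier in free energy in at least four of five counted steps; estimate a further step likewise. On this step the rule predicts 30.9 kcal/mol, the calculation finds 31.1 kcal/mol, 0.2 kcal/mol away, inside the margin. This step's electronic barrier is better taken from ωB97M-V/def2-TZVP, which on the same geometries gives 34.2 kcal/mol.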